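`FC(F)(F)/[CH:9]=[CH:5]/[CH:7]=[CH2:3].O=C[C:1](Br)=[CH2:2]`

Notes to self on this cycloaddition. Bonds to keep straight: C3-C1 forms and C9-C2 forms. Those are the two new bonds, and nothing breaks outright. The rest is a reshuffle of bond orders as drawn: C3-C7 drops to a single bond, C5-C9 drops to a single bond, C1-C2 drops to a single bond, and C7-C5 rises to a double bond.

The diene is `FC(F)(F)/[CH:9]=[CH:5]/[CH:7]=[CH2:3]`, with the trifluoromethyl group on C9 and a plain methylene end at C3. The other partner is `O=C[C:1](Br)=[CH2:2]`, where C1 carries both the bromine and the aldehyde group and C2 is the methylene end. The methylene end of the diene joins the substituted carbon C1, and the carbon next to the trifluoromethyl group joins C2. The product `O=C[C@@:1]1(Br)[CH2:3][CH:7]=[CH:5][C@@H:9](C(F)(F)F)[CH2:2]1` is a cyclohexene.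

At the saddle point the reacting atoms form a ring of six atoms; the approach is endo and the diene is s-cis. The saddle point and the minima on both sides were optimised at B3LYP-D3(BJ)/def2-SVP, and every other level here is a single point on those geometries.

Questions for later reading: how high is the barrier at the geometry's own level? What does each of the other levels give for it? What do they give for the reaction energy?

Convention before any energy: barriers are counted from the separated molecules; unless something else is named they are given in electronic energy, in the gas phase, at B3LYP-D3(BJ)/def2-SVP.

Barriers now, keeping the same functional and changing the basis set, then the two other levels: on the geometries optimised at B3LYP-D3(BJ)/def2-SVP, the saddle point's and those of the minima on both sides, the barrier in electronic energy above the separated molecules in the gas phase comes to 8.7 kcal/mol at B3LYP-D3(BJ)/def2-SVP, 14.0 kcal/mol at B3LYP-D3(BJ)/def2-TZVP, 16.0 kcal/mol at M06-2X/def2-TZVP and 12.8 kcal/mol at ωB97X-D/def2-SVP.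

Reaction energies next, same order. At the geometry's own level the calculation has a -49.6 kcal/mol reaction energy in electronic energy between the separate, relaxed molecules of the two sides at B3LYP-D3(BJ)/def2-SVP in the gas phase. With the other basis set comes a -40.6 kcal/mol reaction energy in electronic energy between the separate, relaxed molecules of the two sides at B3LYP-D3(BJ)/def2-TZVP//B3LYP-D3(BJ)/def2-SVP in the gas phase. Then there is a -48.1 kcal/mol reaction energy in electronic energy between the separate, relaxed molecules of the two sides at M06-2X/def2-TZVP//B3LYP-D3(BJ)/def2-SVP in the gas phase. The remaining single point yields a -56.4 kcal/mol reaction energy in electronic energy between the separate, relaxed molecules of the two sides at ωB97X-D/def2-SVP//B3LYP-D3(BJ)/def2-SVP in the gas phase.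

Now the shifts of the barrier against the geometry's own level. Going from B3LYP-D3(BJ)/def2-SVP to B3LYP-D3(BJ)/def2-TZVP//B3LYP-D3(BJ)/def2-SVP, in electronic energy in the gas phase, raises the barrier, counted from the separated molecules, by 5.3 kcal/mol. Going from B3LYP-D3(BJ)/def2-SVP to M06-2X/def2-TZVP//B3LYP-D3(BJ)/def2-SVP, in electronic energy in the gas phase, raises the barrier, counted from the separated molecules, by 7.3 kcal/mol. Going from B3LYP-D3(BJ)/def2-SVP to ωB97X-D/def2-SVP//B3LYP-D3(BJ)/def2-SVP, in electronic energy in the gas phase, raises the barrier, counted from the separated molecules, by 4.1 kcal/mol.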